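`Cc1ccc(/[CH:5]=[S+:7]/[O-:6])cc1.FC(F)(F)[C:8]#[CH:1]>>Cc1ccc([C@H:5]2[S:7][O:6][CH:1]=[C:8]2C(F)(F)F)cc1`

`CC(C)/[CH:5]=[S+:7]/[O-:6].FC(F)(F)[C:8]#[CH:1]>>CC(C)[C@H:5]1[S:7][O:6][CH:1]=[C:8]1C(F)(F)F`

One class holds both reactions shown: taken from left to right as drawn, either one is a 1,3-dipolar cycloaddition of a sulfine (a thiocarbonyl oxide) to an alkyne.

Both reactions have the same alkyne on the left-hand side, `[CH:1]#[C:8]C(F)(F)F`, with the trifluoromethyl group on C8 and a hydrogen on C1, and both have a sulfine beside it, built on the chain C5, S7, O6, with the positive formal charge on S7 and the negative one on O6. That sulfine is `Cc1ccc(/[CH:5]=[S+:7]/[O-:6])cc1` in the 4-methylphenyl member and `CC(C)/[CH:5]=[S+:7]/[O-:6]` in the isopropyl member. The right-hand side of each reaction is one molecule, `Cc1ccc([C@H:5]2[S:7][O:6][CH:1]=[C:8]2C(F)(F)F)cc1` in the 4-methylphenyl member and `CC(C)[C@H:5]1[S:7][O:6][CH:1]=[C:8]1C(F)(F)F` in the isopropyl member, and its ring has five atoms, linked in the sequence C5, S7, O6, C1, C8. Two bonds are new on the right-hand side: C5-C8 and O6-C1. The C5-S7 double bond drops to a single bond, and the C8-C1 triple bond drops to a double bond. No bond between labelled atoms is gone, and the right-hand side carries no formal charges. The one group changed from one member to the other is the substituent on C5: a 4-methylphenyl group in the 4-methylphenyl member, an isopropyl group in the isopropyl member. On the left-hand side this group sits directly on C5, an atom of the C5-S7 double bond. On the right-hand side it sits on the same atom, the ring carbon bonded to both S7 and C8.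

Lower means further towards the negative; at 1.0 kcal/mol or less apart, two reaction energies are too close to call; the structures of reactants and products were optimised once, at B3LYP-D3(BJ)/def2-SVP, and both levels use them; for both members the reaction energy is taken between the separate, relaxed molecules of the two sides, right-hand side less left-hand side; gas phase and electronic energy are common to the four reaction energies.

The reaction energies at B3LYP-D3(BJ)/def2-SVP are -69.7 kcal/mol (the 4-methylphenyl member) and -75.5 kcal/mol (the isopropyl member); the two differ by 5.8 kcal/mol, with the isopropyl member the lower.

For the reaction energy at ωB97M-V/def2-TZVP the calculation returns -59.1 kcal/mol for the 4-methylphenyl member and -61.2 kcal/mol for the isopropyl member, so that the isopropyl member lies 2.1 kcal/mol lower.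

The difference, the isopropyl member's reaction energy less the 4-methylphenyl member's, is what a formal exchange would cost or give: the isopropyl member's reaction forwards together with the 4-methylphenyl member's backwards.

Putting ωB97M-V/def2-TZVP in place of B3LYP-D3(BJ)/def2-SVP shifts the 4-methylphenyl member's reaction energy by +10.6 kcal/mol and the isopropyl member's by +14.3 kcal/mol; that takes the difference from -5.8 kcal/mol to -2.1 kcal/mol: a change of 3.7 kcal/mol.

From 461 reactions of this class 566 pairs were formed and counted: a reaction energy shifts by 11.6 kcal/mol in the median, a difference by 0.6 kcal/mol (sizes only); eight in ten differences change by 1.8 kcal/mol at most; ranking is possible at B3LYP-D3(BJ)/def2-SVP for 435 pairs: at ωB97M-V/def2-TZVP the ranking comes out the same in 374, opposite in none, too close to call in 61; that count includes this pair.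

Given a further pair from this class, the difference at B3LYP-D3(BJ)/def2-SVP is kept as the estimate at ωB97M-V/def2-TZVP, with 1.8 kcal/mol either way covering eight cases out of ten; the ranking is kept in 374 of 435 ranked pairs; the 0.6 kcal/mol of a difference compares with 11.6 kcal/mol for a reaction energy on its own: at least double; the counts compare one setting with the other and give no verdict on either level.

In this pair the difference changes by 3.7 kcal/mol, outside the rule's 1.8 kcal/mol; at B3LYP-D3(BJ)/def2-SVP as at ωB97M-V/def2-TZVP, the lower reaction energy belongs to the isopropyl member.

How often such an estimate holds was counted on some computed cases of the class; for further cases it may hold less often.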